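`O(c1c(O)ccc(c1)CNc1nc[n:4]c2c(C(C)C)n[nH]c21)C.[CH3:6][Br:3]`

The first thought on seeing the structures is a question: what can the ring nitrogen N4 do to the methyl carbon C6 in `O(c1c(O)ccc(c1)CNc1nc[n:4]c2c(C(C)C)n[nH]c21)C.[CH3:6][Br:3]>>CC(C)c1n[nH]c2c1[n+:4]([CH3:6])cnc2NCc1cc(c(cc1)O)OC.[Br-:3]`?

The drawing shows a displacement of halide from an alkyl halide by a pyridine-type ring nitrogen.

The forecaster pictured the lone pair of N4 attacking C6 from the back while bromide leaves. It reasoned that two neutral molecules would become an ion pair, with nothing around them to ease the developing charges.

How high should the barrier be? The forecaster judged a pyrimidine-type nitrogen to be normally a weak nucleophile. It reasoned that the amino substituent across the ring and the fused pyrazole would push electron density onto N4. That should make N4 about as nucleophilic as a good pyridine. The forecaster also argued that the large, polarizable framework would ease the growing charge separation. It expected the neighbouring isopropyl group to add some penalty. It mistakenly supposed that the methyl group would avoid most of that penalty by approaching perpendicular to the ring plane, though the approach must follow the lone pair of N4, which lies in that plane. The forecaster assumed that bromide would be a good leaving group. From all of this the forecaster inferred one figure for the barrier.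

What should the two changing bonds look like at the saddle point? The forecaster expected a tight, fairly late structure. It reasoned that C6-Br3 should stretch considerably, because considerable ionization would be needed before the forming cation stabilized the charges. It expected N4-C6 to remain well longer than in the product.

Behind both geometries and energies stands a neural network potential, OrbMol v2. Barriers start from the isolated molecules, in gas-phase electronic energy, if nothing else is said.

What does the calculation say about the height? The two reactants face a barrier that comes to 26.7 kcal/mol. The blind forecast of 20.0 kcal/mol for the barrier proved 6.7 kcal/mol too low. A single starting conformer lies behind the barrier.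

What does the saddle point look like? The charges and the Wiberg bond orders were taken from GFN2-xTB. The computed structure has N4-C6 with a bond order of 0.40 at the transition state and C6-Br3 with a bond order of 0.54. The arrangement around the methyl carbon has N4-C6-Br3 at 177° in the transition structure.

Now the bond to bromine. The bromomethane has C6-Br3 measuring 1.94 Å at the start of the path. Set beside it stands C6-Br3 at 2.49 Å at the saddle. The forecast of 2.45 Å for C6-Br3 proved 0.04 Å too short.

The bond to nitrogen comes next. The cation has N4-C6 measuring 1.46 Å at the product end. The optimised saddle point shows N4-C6 at 1.91 Å at the saddle. The forecast of 2.00 Å for N4-C6 lay 0.09 Å too long. The potential imitates ωB97M-V with def2-TZVPD.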